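`F/[C:1]([CH:3]=[CH2:11])=[CH:2]/[CH:10]=[CH:5]\[CH3:6]`

H6-C11 has to be made and H6-C6 has to be broken, and both belong to `F/[C:1]([CH:3]=[CH2:11])=[CH:2]/[CH:10]=[CH:5]\[CH3:6]>>F[C:1](=[CH:3]/[CH3:11])/[CH:2]=[CH:10]\[CH:5]=[CH2:6]`. As drawn, from left to right, this step is a [1,7]-sigmatropic hydrogen shift.

Notes for later, starting with the left side. The molecule is an open chain of seven carbons, read along the chain as C11, C3, C1, C2, C10, C5, C6. Three double bonds stand in it: C3-C11, C2-C1 and C5-C10. The single bonds C1-C3 and C10-C2 link them, and the single bond C6-C5 runs out to a methyl group. So this is a triene with one fluorine on it.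

Now the two reacting atoms. C6 is the methyl carbon at one end of the chain, bonded to C5 and three hydrogens, and H6 is one of those three. C11 is the methylene end at the other terminus, bonded to C3 and two hydrogens. Neither end carries fluorine. The fluorine stands on C1, the third carbon counted from C11 and the fifth counted from C6. C3, C2, C10 and C5 each bear one hydrogen.

The six carbon-carbon bonds of the chain all change order in the same step. C6-C5 rises to a double bond, C10-C2 rises to a double bond, and C1-C3 rises to a double bond. C5-C10 drops to a single bond, C2-C1 drops to a single bond, and C3-C11 drops to a single bond. The skeleton stays as drawn: no carbon-carbon bond forms or breaks.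

New in the product: C11 is now a methyl carbon that holds the former H6, C6 is a methylene end, and C1 keeps its fluorine and bears a double bond to C3.

In this class one molecule passes through the saddle point; level, geometries and harmonic frequencies: B3LYP-D3(BJ)/def2-SVP, gas phase; both barriers count from the reactant at its lowest located minimum. Vibrations keep half a quantum each even at absolute zero: the zero-point energy; its change on the way to the saddle point goes into the barrier. 23.3 kcal/mol in electronic energy, 20.9 kcal/mol with zero-point energy: a correction of -2.4 kcal/mol. Over 333 counted reactions of the class: a median of -2.6 kcal/mol, -3.0 kcal/mol to -2.2 kcal/mol for four in five. For a further reaction of the class: its electronic barrier less 2.6 kcal/mol, margin 0.4 kcal/mol: enough in at least four of five counted reactions. Here: 23.3 kcal/mol less 2.6 kcal/mol leaves 20.7 kcal/mol, against 20.9 kcal/mol computed: 0.2 kcal/mol apart, inside the margin.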